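Start with the drawing. In `[NH2:9][CH2:2]O`, C2 carries a hydroxyl group and H2 and is bonded to N9, which carries H9 and a second hydrogen. In `C/[N:4]=[N:6]/N`, N4 carries a methyl group, N6 carries an amino group, and the two nitrogens are joined by a double bond as drawn.

Comparing with `[H]/[N:9]=[CH:2]/O` and `C[NH:4][NH:6]N`, two hydrogens change partners: H2 goes from C2 to N6, and H9 goes from N9 to N4. Two bonds form, H2-N6 and H9-N4, and two break, C2-H2 and N9-H9. C2-N9 rises to a double bond. N6-N4 drops to a single bond. At the saddle point the reacting atoms H2, C2, N9, H9, N4 and N6 form a ring of six atoms.

The saddle point and the minima on both sides were optimised at B3LYP-D3(BJ)/def2-SVP in the gas phase. Both M06-2X/def2-TZVP and ωB97M-V/def2-TZVP are single points on those geometries. Questions to keep in view: what does each single-point level do to the barrier? How high is the barrier at each of the three levels? What is the reaction energy at each?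

Convention for these notes: unless something else is named, an energy here is an electronic energy at B3LYP-D3(BJ)/def2-SVP in the gas phase, and a barrier is counted from the separated molecules.

Shifts now, with the levels in the order I named them. Going from B3LYP-D3(BJ)/def2-SVP to M06-2X/def2-TZVP//B3LYP-D3(BJ)/def2-SVP, in electronic energy in the gas phase, raises the barrier, counted from the separated molecules, by 9.3 kcal/mol. Then the other single-point level: going from B3LYP-D3(BJ)/def2-SVP to ωB97M-V/def2-TZVP//B3LYP-D3(BJ)/def2-SVP, in electronic energy in the gas phase, raises the barrier, counted from the separated molecules, by 10.8 kcal/mol.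

Now for the heights themselves: the barrier in electronic energy above the separated molecules in the gas phase, always with the saddle point and the minima on both sides as optimised at B3LYP-D3(BJ)/def2-SVP, comes to 36.5 kcal/mol at B3LYP-D3(BJ)/def2-SVP, 45.8 kcal/mol at M06-2X/def2-TZVP and 47.3 kcal/mol at ωB97M-V/def2-TZVP.

Last, the energy between the two sides of the step, `NCO` with `C/N=N/N` on one and `[H]/N=C/O` with `CNNN` on the other. For the geometry's own level I note a 7.5 kcal/mol reaction energy in electronic energy between the separate, relaxed molecules of the two sides at B3LYP-D3(BJ)/def2-SVP in the gas phase. The next entry in my notes is a 6.6 kcal/mol reaction energy in electronic energy between the separate, relaxed molecules of the two sides at M06-2X/def2-TZVP//B3LYP-D3(BJ)/def2-SVP in the gas phase. The remaining entry is a 6.8 kcal/mol reaction energy in electronic energy between the separate, relaxed molecules of the two sides at ωB97M-V/def2-TZVP//B3LYP-D3(BJ)/def2-SVP in the gas phase.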